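`c1ccc([N+:8](=[CH2:7])[O-:4])cc1.O=[N+]([O-])[CH:6]=[CH2:3]>>O=[N+]([O-])[C@H:6]1[CH2:7][N:8](c2ccccc2)[O:4][CH2:3]1`

`c1ccc([N+:8](=[CH2:7])[O-:4])cc1.O=C[CH:6]=[CH2:3]>>O=C[C@H:6]1[CH2:7][N:8](c2ccccc2)[O:4][CH2:3]1`

Each of the two reactions drawn here, read from left to right, is a 1,3-dipolar cycloaddition of a nitrone to an alkene.

Same in both: the nitrone and the way it meets the alkene. The nitrone has a three-atom chain, C7, N8, O4. C7 is a methylene end double-bonded to N8, N8 carries a phenyl ring and the positive formal charge, and O4 sits on N8 with the negative one. The alkene has a terminal C3 double-bonded to C6 in both reactions. Two bonds form, C7-C6 and O4-C3, and no bond breaks as drawn. C7-N8 drops to a single bond, and C6-C3 drops to a single bond. The formal charges on N8 and O4 are gone in the drawn products.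

The one change is the group on C6: a nitro group in the nitro member, a formyl group in the formyl member. Its nitrogen in the nitro member and its carbonyl carbon in the formyl member are bonded directly to C6. That puts the group right on a reacting atom, one that takes the new bond C7-C6.

Each product is a saturated five-membered ring running C6, C7, N8, O4, C3 and back to C6. The phenyl ring stays on N8, and the varied group stays on C6.

Both levels are asked on one set of geometries, optimised at B3LYP-D3(BJ)/def2-SVP; gaps of 1.0 kcal/mol or less are left uncalled; the numbers compared are electronic energies in the gas phase; the zero of both barriers is the separated molecules.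

At M06-2X/def2-TZVP the barrier is 2.7 kcal/mol for the nitro member and 4.7 kcal/mol for the formyl member; between the two lies a gap of 2.0 kcal/mol, the nitro member being the lower.

At ωB97M-V/def2-TZVP the calculation gives 2.7 kcal/mol for the nitro member and 4.6 kcal/mol for the formyl member: the two lie 1.9 kcal/mol apart, and the nitro member has the lower barrier.

The barriers move by 0.0 kcal/mol for the nitro member and by -0.1 kcal/mol for the formyl member between M06-2X/def2-TZVP and ωB97M-V/def2-TZVP; the gap, the formyl member's barrier less the nitro member's, goes from +2.0 kcal/mol to +1.9 kcal/mol: a move of 0.1 kcal/mol.

Among 268 counted pairs that 330 reactions of the class form, a gap moves by 0.2 kcal/mol in the median where a barrier moves by 0.7 kcal/mol (sizes alone), and by 0.5 kcal/mol or less in eight pairs of ten; where the gap is called at M06-2X/def2-TZVP, in 170 pairs, the order holds at ωB97M-V/def2-TZVP in 159, turns in none and is too close to call in 11; this pair is one of those counted.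

As for a further pair of this class, the gap at M06-2X/def2-TZVP stands for the gap at ωB97M-V/def2-TZVP, give or take 0.5 kcal/mol in eight cases of ten; a single barrier is another matter: its median move, 0.7 kcal/mol, is at least twice the gap's, 0.2 kcal/mol; what is counted is how the change of level carries through a pair, not the error of either level.

For this pair the gap's move is 0.1 kcal/mol: within the 0.5 kcal/mol of eight in ten; the pair's order holds: the nitro member has the lower barrier at M06-2X/def2-TZVP and at ωB97M-V/def2-TZVP.

How often such an estimate holds was counted on some computed cases of the class; for further cases it may hold less often.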